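Let us start with what the forecaster could see: the drawn structures, the bonds that change, the level and the medium. What it could not see was any number from the calculation. Here is the step on our board: `C[N:5]1[C:6](=[O:4])[C:3](=O)[C:8](Cl)=[C:7]1Br>>C/[N:5]=[C:7](\Br)[C:8](Cl)=[C:3]=O.[C-:6]#[O+:4]`. As drawn, from left to right, this step is a loss of carbon monoxide from a pyrrole-2,3-dione to an imidoylketene.

Let us read the drawing slowly. The ring has five atoms: N5, C6, C3, C8 and C7. N5 carries the methyl group, C6 and C3 each carry a carbonyl oxygen, C8 carries chlorine and C7 carries bromine. C7 and C8 share the ring double bond. Two bonds break, N5-C6 and C6-C3, and C6 leaves with O4 as carbon monoxide. In the open chain that remains, N5-C7 rises to a double bond, C3-C8 rises to a double bond, and C8-C7 drops to a single bond, while in the departing fragment C6-O4 rises to a triple bond.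

What can one make of this with a marker alone? The forecaster reasoned that C6-C3 joins two carbonyl carbons and should be a weak bond. It expected that bond to be stretched well past its midpoint at the transition state. The forecaster thought that the lone pair on N5 would donate into the carbonyl at C6, and it expected N5-C6 to lengthen only modestly. The forecaster argued that losing a stable diatomic should cost energy, and that growing conjugation in the ketene and imine should pay part of it back. It reasoned that only one bond should be truly broken at the saddle point. The forecaster concluded that the transition state should be central because the step should be uphill while N5-C6 should remain largely intact.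

Now we turn to the calculation, which reaches a saddle point with a single imaginary frequency of 197i cm-1. On the nitrogen side of C6, the optimised structures have N5-C6 measuring 1.40 Å at the reactant end of the path, then N5-C6 measuring 2.17 Å at the transition state. The forecast of 1.65 Å for N5-C6 turned out 0.52 Å too short. On the other side of C6, we find C6-C3 measuring 1.57 Å at the reactant end of the path, then C6-C3 measuring 2.22 Å at the transition state. The forecast of 2.15 Å for C6-C3 turned out 0.07 Å too short, which counts as a hit.

Let us ask how the motion through the saddle point is shared out. N5-C6 makes up 36% of the stretching of the two breaking bonds in the imaginary mode, and C6-C3 makes up 64% of the stretching of the two breaking bonds in the imaginary mode.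

We need one convention for the next quantities: bond orders are Wiberg bond orders in the IAO basis and charges are IAO charges, at B3LYP-D3(BJ)/def2-SVP. The bond order of N5-C6 at the transition state, 0.24, and that of C6-C3, 0.26, are about the same. Around the ring we read a bond order of 1.77 for N5-C7 at the transition state and a bond order of 1.13 for C8-C7. At the departing fragment and the ketene end, the computed structure has a bond order of 2.38 for C6-O4 and a bond order of 1.46 for C3-C8. Along the path the bonds change in one stage.

What about the charges on the carbons? For the departing carbon, we write down a charge of 0.38 e on C6 at the reactant end of the path and a charge of 0.21 e on C6 at the transition state. For its ring neighbour, the numbers on our board are a charge of 0.30 e on C3 at the reactant end of the path and a charge of 0.42 e on C3 at the transition state.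

How far have the two breaking bonds come? N5-C6 stands at 79% of its change in bond order, and C6-C3 stands at 70% of its change in bond order. On average the two breaking bonds stand at 75% of their change in bond order. The blind forecast that the transition state would be central does not hold: this is a late transition state.

That leaves the height of the climb. Unless the sentence names something else, read every energy as electronic energy at PBE0-D3(BJ)/def2-SVP on geometries from B3LYP-D3(BJ)/def2-SVP in the gas phase and every barrier as measured from the minimum at the reactant end of the path. The whole step carries a reaction energy of 43.2 kcal/mol in electronic energy between the minima at the two ends of the path at PBE0-D3(BJ)/def2-SVP//B3LYP-D3(BJ)/def2-SVP in the gas phase. And the saddle point itself? With the saddle point and the minima on both sides kept as optimised at B3LYP-D3(BJ)/def2-SVP, the barrier in electronic energy above the minimum at the reactant end of the path in the gas phase comes to 43.3 kcal/mol at B3LYP-D3(BJ)/def2-SVP, 38.9 kcal/mol at B3LYP-D3(BJ)/def2-TZVP, 47.8 kcal/mol at PBE0-D3(BJ)/def2-TZVP, 42.5 kcal/mol at ωB97M-V/def2-TZVP and 51.7 kcal/mol at PBE0-D3(BJ)/def2-SVP. The blind forecast of 38.0 kcal/mol for the barrier in electronic energy above the minimum at the reactant end of the path at PBE0-D3(BJ)/def2-SVP//B3LYP-D3(BJ)/def2-SVP in the gas phase turned out 13.7 kcal/mol too low. This step's reaction energy is better taken from ωB97M-V/def2-TZVP, which on the same geometries gives +26.9 kcal/mol.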